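For the bonds to be made and broken, by their labels, start from the drawing: `C[C:4](C)(C[CH3:2])[OH:8]>>C[C:4]1(C)C[CH2:2]1.[OH2:8]`. The steps classed with this one are steps that start from one molecule, taken from two public data sets and computed anew; they share one pattern of bonds with it: a carbon-carbon bond forms, a hydrogen-oxygen bond forms, a carbon-hydrogen bond breaks and a carbon-oxygen bond breaks. For the class it counts which bonds change and which of them share an atom, nothing else in the molecule; no member has more than 10 non-hydrogen atoms.

The bonds to make are C2-C4 and O8-H2; the bonds to break are C2-H2 and C4-O8. The starting material is a tertiary alcohol with five carbons. C4 is the carbon that holds the oxygen: it bears the hydroxyl oxygen O8, two methyl groups and one methylene group. That methylene group links C4 to C2, the methyl carbon at the end of the ethyl arm, and C2 carries H2 and two other hydrogens. C2 and C4 share no bond in the alcohol; one carbon stands between them. O8 carries one hydrogen of its own and sits on C4, while H2 sits on C2, at the other end of that short chain. At the saddle point, C2, H2, O8 and C4 form a ring of four atoms. In the products, the new C2-C4 bond closes a cyclopropane, a ring of three carbons, in which C2 is now a methylene carbon and C4 bears two methyl groups and no oxygen. The new O8-H2 bond makes water.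

The geometries come from B3LYP-D3(BJ)/def2-SVP; the barriers, electronic energies in the gas phase, count from the minimum at the reactant end of the path. 93.5 kcal/mol at B3LYP-D3(BJ)/def2-SVP, 95.6 kcal/mol at ωB97M-V/def2-TZVP: this step's barrier moves by +2.1 kcal/mol between the two. For that change the class's median is +2.1 kcal/mol over 37 steps computed alike; eight of ten lie between +0.9 kcal/mol and +3.9 kcal/mol; this step lies inside that span. The barrier at ωB97M-V/def2-TZVP of a next step computed alike is estimated by its barrier at B3LYP-D3(BJ)/def2-SVP with the class's median added, give or take 1.8 kcal/mol: it held in eight of ten or more of these steps. If nothing is added, this step's barrier at B3LYP-D3(BJ)/def2-SVP is 2.1 kcal/mol off the one at ωB97M-V/def2-TZVP; once the median is added the distance is 0.0 kcal/mol (the sum: 95.6 kcal/mol): within the allowance. This step is itself among the 37 steps counted.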